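Five atoms make up the ring in which the bonds change, and they can be picked out of the reaction as drawn: `[CH2:5]=[S+:7][O-:6].C/[CH:2]=[CH:4]\c1cccc([N+](=O)[O-])c1>>C[C@H:2]1[CH2:5][S:7][O:6][C@H:4]1c1cccc([N+](=O)[O-])c1`. As drawn, from left to right, this step is a 1,3-dipolar cycloaddition of a sulfine (a thiocarbonyl oxide) to an alkene. On the left stand a three-atom unit, C5, S7 and O6, and an alkene whose C2 carries a methyl group and whose C4 carries a nitrophenyl ring. Reading across the arrow, two bonds form: C5-C2 and O6-C4. C2-C4 drops to a single bond, and C5-S7 drops to a single bond. The product is a five-membered ring with sulfur and oxygen joined to each other, and with the methyl group and the aryl ring on neighbouring carbons. The computed transition state has the exo shape, with methyl as the reference group.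

When I plan around a reaction, I want to know how high the climb is. But which figure do I take as the barrier? How far apart do the figures for one saddle point lie, and which way does each correction go?

To keep the bookkeeping straight, what follows is electronic energy at ωB97M-V/def2-TZVP on geometries from B3LYP-D3(BJ)/def2-SVP in the gas phase wherever nothing else is named, with each barrier counted from the separated molecules. The bare calculation gives this step a barrier in electronic energy above the separated molecules at ωB97M-V/def2-TZVP//B3LYP-D3(BJ)/def2-SVP in the gas phase that comes to 21.2 kcal/mol. Zero-point energy is the next correction, and with it the step shows a barrier in electronic energy with zero-point energy above the separated molecules at ωB97M-V/def2-TZVP//B3LYP-D3(BJ)/def2-SVP in the gas phase that comes to 22.6 kcal/mol. Next in line stands a barrier in enthalpy above the separated molecules at ωB97M-V/def2-TZVP//B3LYP-D3(BJ)/def2-SVP in the gas phase that comes to 22.2 kcal/mol.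

The figure that enters the rate of a reaction is the difference between the saddle point and the starting materials at a given temperature and standard state. The plain treatment gives a barrier in free energy (harmonic, 1 atm) above the separated molecules at ωB97M-V/def2-TZVP//B3LYP-D3(BJ)/def2-SVP in the gas phase that comes to 34.9 kcal/mol. Handling the low modes after Grimme gives a barrier in free energy (low modes after Grimme, 1 atm) above the separated molecules at ωB97M-V/def2-TZVP//B3LYP-D3(BJ)/def2-SVP in the gas phase that comes to 35.6 kcal/mol. Changing the standard state leaves me with a barrier in free energy (harmonic, 1 M) above the separated molecules at ωB97M-V/def2-TZVP//B3LYP-D3(BJ)/def2-SVP in the gas phase that comes to 33.0 kcal/mol. The same change on the Grimme treatment gives a barrier in free energy (low modes after Grimme, 1 M) above the separated molecules at ωB97M-V/def2-TZVP//B3LYP-D3(BJ)/def2-SVP in the gas phase that comes to 33.7 kcal/mol.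

Where does the step lead? The step has a reaction energy of -35.0 kcal/mol in electronic energy between the minima at the two ends of the path at B3LYP-D3(BJ)/def2-SVP in the gas phase. The step also has a reaction energy of -30.5 kcal/mol in electronic energy between the minima at the two ends of the path at ωB97M-V/def2-TZVP//B3LYP-D3(BJ)/def2-SVP in the gas phase.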